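`C[C:8](=[O:4])[CH:2]=[C:10]=[O:3].COCC[CH:9]=[O:7]>>COCC[C@@H:9]1[O:4][C:8](C)=[CH:2][C:10](=[O:3])[O:7]1`

`C[C:8](=[O:4])[CH:2]=[C:10]=[O:3].CCOC[CH:9]=[O:7]>>CCOC[C@H:9]1[O:4][C:8](C)=[CH:2][C:10](=[O:3])[O:7]1`

Taken from left to right as drawn, the one reaction is a [4+2] cycloaddition of an alpha-oxoketene with a carbonyl compound to a 1,3-dioxin-4-one and so is the other.

The single change between the two structures lies in the aldehyde: the methylene carbon bonded to the carbonyl carbon C9 carries a methoxymethyl group in the methoxymethyl member and an ethoxy group in the ethoxy member. The left-hand side of each reaction holds two separate molecules. One is the same in both members: a chain in which C8 bears a methyl group and a double bond to O4 and is joined to C2, while C2 is doubly bonded to C10, which is doubly bonded to O3. The other is the aldehyde, with its double bond C9-O7. The right-hand side of each reaction is a single molecule with a six-membered ring that runs through O4, C8, C2, C10, O7 and C9. Two bonds form that the left-hand side lacks: O4-C9 and C10-O7. O4-C8, C2-C10 and C9-O7 each drop to a single bond, and C8-C2 rises to a double bond. On both sides that methylene carbon stands between the changed group and C9, which on the right-hand side is the ring carbon between O4 and O7.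

The reaction energies compared come from the single level B3LYP-D3(BJ)/def2-SVP, for the gas phase; a difference of 1.0 kcal/mol or less is too close to call; above that, the lower reaction energy is the more negative or less positive one; for both members the reaction energy is taken between the separate, relaxed molecules of the two sides, right-hand side less left-hand side; the structures of reactants and products were optimised once, at B3LYP-D3(BJ)/def2-SVP, and their harmonic frequencies come from that level too; each free energy is that of ideal gases at 1 atm and 298.15 K; a product that is one molecule has less free motion than the two reactants had, and only the free energy counts that loss of entropy.

For the reaction energy in electronic energy the calculation returns -34.0 kcal/mol for the methoxymethyl member and -35.5 kcal/mol for the ethoxy member; the difference comes to 1.5 kcal/mol, and the lower value belongs to the ethoxy member.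

The methoxymethyl member has a reaction energy of -14.0 kcal/mol in free energy, the ethoxy member one of -14.9 kcal/mol: a difference of 0.9 kcal/mol, too close to call.

Run the ethoxy member's reaction forwards and the methoxymethyl member's backwards, on paper: the energy of that exchange is the ethoxy member's reaction energy less the methoxymethyl member's.

From electronic energy to free energy, +20.0 kcal/mol is the shift of the methoxymethyl member's reaction energy and +20.6 kcal/mol that of the ethoxy member's; the difference was -1.5 kcal/mol and becomes -0.9 kcal/mol: a change of 0.6 kcal/mol.

The count for this class covers 824 pairs built from 468 reactions: the median sizes are 19.7 kcal/mol for the shift of a reaction energy and 0.4 kcal/mol for the change of a difference; in eight pairs out of ten the change stays at 0.8 kcal/mol or less; for the 551 pairs that can be ranked in electronic energy, the ranking in free energy is the same in 498, reversed in 3 and too close to call in 50; this pair was itself counted.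

On a further pair from this class, the difference in electronic energy serves as the estimate in free energy, to within 0.8 kcal/mol eight times out of ten; in 498 of the 551 ranked pairs the lower member stays the same; single reaction energies are shifted at least twice as much, 19.7 kcal/mol against 0.4 kcal/mol in the median; agreement between the two settings is counted; the accuracy of the harmonic treatment is a separate matter.

For this pair the rule is off by 0.6 kcal/mol, a miss within the 0.8 kcal/mol that covers eight pairs in ten; the ranking that can be given in electronic energy, with the ethoxy member lower, is too close to call in free energy.

How often such an estimate holds was counted on some computed cases of the class; for further cases it may hold less often.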